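`FC(F)(F)[C:5]#[N+:4][S-:8].C1C[C:7](=[O:3])CCO1`

On the left of the drawing, a trifluoromethyl group sits on C5 and two ring methylene groups flank C7: `FC(F)(F)[C:5]#[N+:4][S-:8].C1C[C:7](=[O:3])CCO1>>FC(F)(F)[C:5]1=[N:4][S:8][O:3][C:7]12CCOCC2`.

As drawn, from left to right, this step is a 1,3-dipolar cycloaddition of a nitrile sulfide to a carbonyl group. This way round is one of two ways in which these two partners could add; calculation alone does not settle which way such partners take in an experiment.

The nitrile sulfide is a chain of three atoms: C5 is triple-bonded to N4, N4 bears a formal positive charge, and S8 at the chain end bears a formal negative charge. The ketone partner is a six-membered ring with the carbonyl oxygen O3 on C7 and a ring oxygen across from C7. The product is one neutral molecule with two rings that share C7: the six-membered ring of the ketone and a new five-membered ring made of C5, N4, S8, O3 and C7. The product side has two new bonds. C5-C7 forms, joining the carbon that bears the trifluoromethyl group to the former carbonyl carbon, and S8-O3 forms, joining the sulfur to the former carbonyl oxygen. No link between two atoms is gone outright. C7-O3 drops to a single bond, and C5-N4 stands as a double bond in the product. C7 carries four single bonds there: to O3, to C5 and to the two methylene groups. The formal charges on N4 and S8 are absent from the drawn product.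

By reaction energy is meant the difference between the separate, relaxed molecules of the two sides; only the level of the energy changes: the geometries are those of B3LYP-D3(BJ)/def2-SVP; electronic energies in the gas phase are used throughout. At B3LYP/def2-SVP this step's reaction energy is -15.0 kcal/mol; at B3LYP-D3(BJ)/def2-SVP it is -23.8 kcal/mol: the reaction energy shifts by -8.8 kcal/mol. Over 63 counted steps of this class, shifts run from -9.4 kcal/mol to -5.6 kcal/mol in eight cases of ten, with a median of -7.3 kcal/mol; this step is not among those counted; it lies inside that span. With a further step of this class in hand, the reaction energy at B3LYP-D3(BJ)/def2-SVP is estimated as the one at B3LYP/def2-SVP less 7.3 kcal/mol; the margin is 2.1 kcal/mol (how far the span above reaches from its median); it is the shift's spread that the margin measures: how near either level comes to the true value is another matter. Worked on this step, -15.0 kcal/mol less 7.3 kcal/mol makes -22.3 kcal/mol; the calculation at B3LYP-D3(BJ)/def2-SVP has -23.8 kcal/mol; 1.5 kcal/mol apart, inside the margin. This step's reaction energy is better taken from ωB97M-V/def2-TZVP, which on the same geometries gives -35.6 kcal/mol.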